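Here are two reactions for you to read off their drawings. The first reaction is `[H]/N=C([C:11](O)=[O:7])/[CH:1]=[CH:13]/[NH2:6]>>[H]/N=C1\[C:11](O)([OH:7])[CH:1]1/[CH:13]=[N:6]/[H]` and the second reaction is `C[NH:14][CH2:12][NH:5][C:2](O)=[CH2:3]>>C[NH:14][CH2:3]/[C:2](O)=[NH+:5]\[CH2-:12]`.

Start with the first reaction. What goes in? One open chain, `[H]/N=C([C:11](O)=[O:7])/[CH:1]=[CH:13]/[NH2:6]`. At its centre sits an imine carbon, and that carbon bears two arms. One arm is the carboxylic acid group, with the acid carbon C11 and the carbonyl oxygen O7. The other arm is a carbon-carbon double bond that runs from C1 to C13. C13 carries an amino group, N6, and one of the hydrogens on N6 is H6. Which bonds change? Two bonds form and one breaks. C11-C1 closes between the acid carbon and the alkene carbon beside the imine. O7-H6 forms on the carbonyl oxygen, and N6-H6 breaks at the amino group. You can follow the hydrogen H6 with your finger: it leaves N6 and arrives on O7. The drawn bond orders shift along the chain too. C1-C13 drops to a single bond, N6-C13 rises to a double bond, and C11-O7 drops to a single bond. How are the reacting atoms arranged at the transition state? They form a ring of six atoms: C11, C1, C13, N6, H6 and O7. What is there at the end that was not there at the start? Look at `[H]/N=C1\[C:11](O)([OH:7])[CH:1]1/[CH:13]=[N:6]/[H]`. The product holds a ring of three carbon atoms. C11 now bears two hydroxyl groups, and C13 with N6 makes up an imine group that hangs on C1. The chain began with one imine group, and the product has two.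

Next come the barriers. The level is ωB97M-V/def2-TZVP on geometries from B3LYP-D3(BJ)/def2-SVP in the gas phase throughout; each barrier is counted from the minimum at the reactant end of the path. The frequencies at B3LYP-D3(BJ)/def2-SVP give the zero-point and thermal terms; the temperature is 298.15 K. The first reaction's barrier in kcal/mol: electronic energy 76.2; with zero-point energy 72.8; enthalpy 72.1; free energy (harmonic, 1 atm) 74.0; free energy (low modes after Grimme, 1 M) 73.7.

Turn to the second reaction. What goes in? Again one open chain, `C[NH:14][CH2:12][NH:5][C:2](O)=[CH2:3]`. C2 bears a hydroxyl group, a double bond to the terminal methylene C3, and the nitrogen N5. N5 is joined through the methylene C12 to another nitrogen, N14, and N14 carries a methyl group. Which bonds change? One bond forms and one breaks. N14-C3 forms at the terminal methylene, and C12-N14 breaks at the methylene between the two nitrogens. The methylamino group leaves C12 and arrives at C3. C2-C3 drops to a single bond, and in the product C2 is drawn with a double bond to N5. What is there at the end? Look at `C[NH:14][CH2:3]/[C:2](O)=[NH+:5]\[CH2-:12]`. N5 is drawn with a positive formal charge and C12 with a negative one. C12 is now a methylene end, attached to N5 alone among the heavy atoms.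

The second reaction's barrier in kcal/mol: electronic energy 72.8; with zero-point energy 72.6; enthalpy 71.7; free energy (harmonic, 1 atm) 74.1; free energy (low modes after Grimme, 1 M) 73.7.

Set the two drawings next to each other. What do they share? Each starts from a single open chain that holds nitrogen and a hydroxyl group. Each turns a carbon-carbon double bond into a single bond, and each draws a carbon-nitrogen double bond where a single bond stood. Where do they part? The first reaction closes a ring and makes a carbon-carbon bond, and its product is drawn free of formal charges. The second reaction stays an open chain, makes a carbon-nitrogen bond, and ends with a pair of opposite formal charges. What travels is also different: a single atom in the first reaction, a whole methylamino group in the second reaction. Keep all of these differences in mind while you read on.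

One of these points can be stated sharply: one or more of the bonds that form or break in the first reaction end at a hydrogen atom, in the second reaction none does; both start from one molecule and end as one. What does the zero-point energy do to each barrier? In the calculation, adding zero-point energy moves the first reaction's barrier by -3.4 kcal/mol and the second reaction's by -0.2 kcal/mol: the first reaction's step is the lower by 3.2 kcal/mol. And the step from enthalpy to free energy? Here from enthalpy to free energy (harmonic, 1 atm) the first reaction's barrier shifts by +1.9 kcal/mol and the second's by +2.4 kcal/mol: the two steps are about the same. How do the two zero-point steps sit among other computed reactions of their own kind? Take them in turn: -3.4 kcal/mol is the first reaction's zero-point step; the 2,900 computed reactions from one molecule with a hydrogen among the atoms whose bonds form or break have a median of -3.7 kcal/mol, with the first tenth at -5.5 kcal/mol and the last at -2.6 kcal/mol: it lies between the two tenths. Next to it, -0.2 kcal/mol is the second reaction's zero-point step; the 4,051 computed reactions from one molecule with no hydrogen among the atoms whose bonds form or break have a median of -1.8 kcal/mol, with the first tenth at -3.3 kcal/mol and the last at -0.8 kcal/mol: it lies above the last. What of the change of standard state? From 1 atm to 1 M neither free-energy barrier moves: in each reaction one species becomes one saddle point. Where does that leave the two barriers against each other? You find that in electronic energy the first reaction's barrier is the higher by 3.4 kcal/mol; in free energy (low modes after Grimme, 1 M) the two are equal: the gap has closed. Is this pair alone in its zero-point steps? For this pair and beyond, the zero-point step is the lower where a hydrogen is among the atoms whose bonds form or break, as in 81 of 100 pairs of this kind.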